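`[H]/[N:1]=[C:8](/[CH:2]=[N:4]/O)[NH:7]C>>C[NH:7][N:4](O)[CH:2]=[C:8]=[NH:1]` On the way to the transition state, does the charge of the carbon atom of the oxime group change toward negative further than that of any other reacting atom? As drawn, the reactant `[H]/[N:1]=[C:8](/[CH:2]=[N:4]/O)[NH:7]C` is an amidine whose central carbon holds an imine nitrogen, a methylamino group and the carbon end of an oxime; the product `C[NH:7][N:4](O)[CH:2]=[C:8]=[NH:1]` is a ketenimine joined to a hydrazine nitrogen that keeps its hydroxyl group. N7-N4 forms and N7-C8 breaks.

In e, and in the order reactant end of the path, transition state, product end, the labelled atoms bear these IAO charges, at B3LYP-D3(BJ)/def2-SVP: N7 -0.33, -0.11, -0.27; C8 0.24, 0.20, 0.16; C2 -0.01, -0.27, -0.17; N4 -0.12, -0.01, 0.02; N1 -0.51, -0.56, -0.36. C2 is the carbon atom of the oxime group, bonded to one hydrogen and placed between the amidine carbon and the oxime nitrogen, and the largest shift toward negative charge among the labelled atoms on the way to the transition state is C2's: 0.26 e. N7 is the nitrogen of the methylamino group, which leaves the amidine carbon for the oxime nitrogen, and the largest shift toward positive charge among the labelled atoms on the way to the transition state is N7's: 0.22 e.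

Bond by bond, the Wiberg order (IAO basis, at B3LYP-D3(BJ)/def2-SVP) at the reactant end of the path, the transition state, the product end: N7-N4 0.02, 0.72, 1.06; N7-C8 1.18, 0.80, 0.02; C8-C2 1.02, 1.37, 1.73; C8-N1 1.72, 1.69, 2.09; C2-N4 1.83, 1.12, 1.04. The migrating methylamino nitrogen is an end of both N7-N4 and N7-C8, and in the calculation among the bonds that form or break the one furthest along at the transition state is N7-N4, which forms, at 67% of its change in bond order; the one least far along is N7-C8, which breaks, at 33%. A synchronicity of 1 would mean that the bonds that form or break (N7-N4 and N7-C8) have all gone through the same share of their change in bond order at the transition state; it is 0.65, and the bonds that only change their order are not counted in it. Reactant end of the path, transition state, product end: in that order, the sum of the Wiberg orders of the changing bonds that end at one atom: C2 (C8-C2 and C2-N4): 2.85, 2.49, 2.77, the transition state's the lowest of the three; N7 (N7-N4 and N7-C8): 1.20, 1.52, 1.08, the transition state's the highest of the three. For this migration of the methylamino group from carbon to nitrogen the computed path has an 86.5 kcal/mol barrier in electronic energy above the minimum at the reactant end of the path at ωB97M-V/def2-TZVP//B3LYP-D3(BJ)/def2-SVP in the gas phase.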